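What does this step do to a chain carrying three amino groups, and how far is its barrier corrected for a further step of the same kind?

Start from the groups as drawn in `NC(N)[CH2:5][CH2:7][NH2:8]>>[NH2+:8]=[CH-:7].NC(N)[CH3:5]`: the reactant is a chain of three carbons, C7 at one end holds the amino group of N8, H7 and another hydrogen, C5 in the middle is a methylene, and the carbon next to C5 at the far end holds two amino groups. The steps of one class all share one pattern of changing bonds between the same elements; in this step a carbon-hydrogen bond forms, a carbon-carbon bond breaks, a carbon-hydrogen bond breaks and a carbon-nitrogen single bond becomes a double bond; the members are steps that start from one molecule, taken from two public data sets and computed anew. Membership goes by the changing bonds and by which of them share an atom, not by what else the molecule bears; the largest member has 10 non-hydrogen atoms.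

Let us take the changes one at a time. H7 is the atom that changes partners: C7-H7 breaks and C5-H7 forms. C5-C7 breaks as well, which cuts the chain, and the one molecule becomes two. At the saddle point C5, C7 and H7 form a ring of three atoms, and N8 lies outside it. C7-N8 rises to a double bond. In the small product, `[CH-:7]=[NH2+:8]`, C7 bears one hydrogen and a formal negative charge, and N8 bears two hydrogens and a formal positive charge. In the other product, `[CH3:5]C(N)N`, C5 is a methyl group with the former H7 as its new hydrogen.

The two barriers told here count from the minimum at the reactant end of the path; in this class one molecule passes through the saddle point; all at B3LYP-D3(BJ)/def2-SVP in the gas phase, the geometries and harmonic frequencies too. At absolute zero the vibrations still hold energy, the zero-point energy; its change up to the saddle point corrects the electronic barrier. For this step the calculation gives 77.7 kcal/mol in electronic energy and 72.5 kcal/mol with zero-point energy: its correction is -5.2 kcal/mol. Counted over 89 of the class's steps, the correction has a median of -5.0 kcal/mol; the middle four fifths reach from -5.6 kcal/mol to -4.2 kcal/mol; the step told here lies inside that range. The rule to carry over: electronic barrier less 5.0 kcal/mol gives the barrier with zero-point energy, within 0.8 kcal/mol for at least four in five counted steps. The rule's answer for this step is 72.7 kcal/mol, the calculated barrier 72.5 kcal/mol; they part by 0.2 kcal/mol: inside the margin.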